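The bonds to be made in `O=c1o[cH:2][cH:3][cH:9][c:1]1C(F)(F)F.c1csc([C:8]#[CH:4])c1>>O=C1O[C@H:2]2[CH:3]=[CH:9][C@:1]1(C(F)(F)F)[C:8](c1cccs1)=[CH:4]2` are C1-C8 and C2-C4, and the bonds that change order are C1-C9, C3-C2, C9-C3 and C8-C4. The step drawn here, read from left to right, is a Diels-Alder reaction of a 2-pyrone with an alkyne.

The pyrone, `O=c1o[cH:2][cH:3][cH:9][c:1]1C(F)(F)F`, is a six-membered ring of five carbons and one oxygen. The ring oxygen is bonded to the carbonyl carbon on one side and to C2 on the other. From C2 the ring runs through C3 and C9 to C1, and C1 closes back to the carbonyl carbon. C2, C3 and C9 each carry one hydrogen, and C1 carries the trifluoromethyl group. The two ring carbons that react are therefore C2, next to the ring oxygen, and C1, next to the carbonyl carbon.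

The alkyne, `[CH:4]#[C:8]c1cccs1`, is a thiophene with the triple bond on the ring carbon next to sulfur. C8 is the alkyne carbon bonded to the thiophene ring, and C4 is the terminal alkyne carbon, with one hydrogen. C1 bonds to C8, so the carbon with the trifluoromethyl group joins the carbon with the thiophene ring. C2 bonds to C4, and each of these two carbons has a hydrogen.

In the pyrone, C1-C9 drops to a single bond, C3-C2 drops to a single bond, and C9-C3 rises to a double bond. In the alkyne, C8-C4 drops from a triple to a double bond.

The product, `O=C1O[C@H:2]2[CH:3]=[CH:9][C@:1]1(C(F)(F)F)[C:8](c1cccs1)=[CH:4]2`, has a new six-membered carbon ring made of C1, C8, C4, C2, C3 and C9, and the carbonyl carbon and ring oxygen form a bridge between C1 and C2. C1 now bears the trifluoromethyl group, the carbonyl carbon, C9 and C8. C2 bears the ring oxygen, its hydrogen, C3 and C4.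

The geometries come from B3LYP-D3(BJ)/def2-SVP; the barriers, electronic energies in the gas phase, count from the separated molecules. 23.2 kcal/mol at M06-2X/def2-TZVP, 24.0 kcal/mol at ωB97M-V/def2-TZVP: this step's barrier moves by +0.8 kcal/mol between the two. Over 163 steps of the class, computed alike, that change has a median of -0.5 kcal/mol; its middle eight tenths run from -1.0 kcal/mol to -0.1 kcal/mol: this step lies over the upper end of that span. Between M06-2X/def2-TZVP and ωB97M-V/def2-TZVP the class's median move is small, -0.5 kcal/mol: on a next step of this class computed alike it is the allowance that counts: 0.5 kcal/mol around the barrier at M06-2X/def2-TZVP with the median added, as in eight of ten or more of these steps. This step's own sum, 22.7 kcal/mol, misses its barrier at ωB97M-V/def2-TZVP by 1.3 kcal/mol: more than the allowance; with nothing added the two barriers lie 0.8 kcal/mol apart; this step is one of the 163 steps counted.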